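How far along its path does the saddle point of this step lie, and does the step go with the rest of its class?

Let us begin with the groups at the reacting atoms, as they stand in the drawing: `C/[N:1]=[CH:3]/[CH:6]=[CH:2]\[O:8][C:7](=O)c1ccc(Cl)cc1>>C[N:1](/[CH:3]=[CH:6]\[CH:2]=[O:8])[C:7](=O)c1ccc(Cl)cc1`. On the left side, N1 is an imine nitrogen: it carries a methyl group and is joined by a double bond to C3. C3 carries one hydrogen and is bonded to C6, which also carries one hydrogen, and C6 is joined by a double bond to C2. C2 carries one hydrogen as well and bears O8. O8 is the single-bonded oxygen of an ester group, and the carbon of that ester group is C7. C7 carries a carbonyl oxygen and a phenyl ring with a chlorine atom at the para position. The reactant `C/[N:1]=[CH:3]/[CH:6]=[CH:2]\[O:8][C:7](=O)c1ccc(Cl)cc1` is thus an imine and an enol ester in one chain, and along that chain the atoms run N1, C3, C6, C2, O8.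

The step drawn here, read from left to right, is a 1,5-shift of an acyl group from oxygen to nitrogen.

Now follow the atoms through the drawing. C7 leaves O8 and goes over to N1: N1-C7 forms and O8-C7 breaks, one bond made and one lost, in the same step. The chain between these two atoms is rewritten as well. N1-C3 drops to a single bond, C3-C6 rises to a double bond, C6-C2 drops to a single bond, and C2-O8 rises to a double bond.

On the right stands `C[N:1](/[CH:3]=[CH:6]\[CH:2]=[O:8])[C:7](=O)c1ccc(Cl)cc1`, an isomer of the reactant. N1 carries three carbon neighbours, namely the methyl group, C3 and C7, and it is the nitrogen of an amide. C7 keeps its carbonyl oxygen and its chlorophenyl ring. C3 and C6 each keep their hydrogen and are joined by a double bond. C2 keeps its hydrogen too, and with O8 it makes an aldehyde group at the end of the chain. The methyl group on N1 and the chlorine on the ring stand outside the bonds that change as drawn.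

Where, on the way of C7 from O8 to N1, does the saddle point stand?

A bond's progress is the share made of its change in Wiberg bond order from end to end of the path; the energies, electronic, in the gas phase, at B3LYP-D3(BJ)/def2-SVP, count from the minimum at the reactant end of the path. The barrier comes to 8.3 kcal/mol, the reaction energy to -5.4 kcal/mol. The saddle point has N1-C7 at 1.83 Å (bond order 0.47) and O8-C7 at 1.54 Å (bond order 0.70). At the saddle point the two forming and breaking bonds have come 37% of their way on the mean; its class, 35 steps computed alike, has a median of 37%, with eight of ten from 31% to 41%: this step lies inside that span. Halved at the median of their reaction energies, -6.4 kcal/mol, these steps show a median of 35% at the saddle points of the more downhill half and of 37% in the other half: in this class the bonds have come less far at the saddle points of the more downhill steps; this step is of the less downhill half. Taken class by class, 167 classes computed alike: the classes' saddle points lie at a median of 26% in the third with the most downhill median reaction energies (-107.9 kcal/mol to -35.0 kcal/mol), 39% in the middle third, 51% in the third at the uphill end (-7.8 kcal/mol to +38.4 kcal/mol); this step's class, at -6.4 kcal/mol, belongs to the last third; for related steps textbooks know this direction, the more downhill the earlier the saddle point, as the Hammond postulate. On a next step of this step's class allow for 6 points to either side of the class's median: eight of ten or more of its steps lie within that; less far the more downhill that next step is.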